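`CC(C)/[CH:1]=[S+:4]/[O-:2].Fc1ccccc1[CH:8]=[CH2:5]`

Exam question: follow this reaction along its path from the structures to the barrier, and say where the transition state lies and in what order the new bonds change.

The ring of atoms in which the bonds change has five members at the transition state, C1, S4, O2, C8 and C5, and its shape there is endo. The reaction as drawn is `CC(C)/[CH:1]=[S+:4]/[O-:2].Fc1ccccc1[CH:8]=[CH2:5]>>CC(C)[C@@H:1]1[S:4][O:2][C@H:8](c2ccccc2F)[CH2:5]1`. The step drawn here, read from left to right, is a 1,3-dipolar cycloaddition of a sulfine (a thiocarbonyl oxide) to an alkene.

The sulfine `CC(C)/[CH:1]=[S+:4]/[O-:2]` carries an isopropyl group on C1, and C1 is joined by a double bond to S4. S4 carries a formal positive charge and is bonded to O2, which carries a formal negative charge. The alkene `[CH2:5]=[CH:8]c1ccccc1F` has a terminal methylene carbon, C5, joined by a double bond to C8, and C8 bears a phenyl ring with a fluorine atom in the ortho position. In the product `CC(C)[C@H:1]1[CH2:5][C@@H:8](c2ccccc2F)[O:2][S:4]1` the formal charges are gone and a five-membered ring stands in their place, with C1 bonded to S4 and C5, and O2 bonded to S4 and C8. Two bonds form, C1-C5 and O2-C8: C1-C5 is a new bond, and O2-C8 closes the ring. C1-S4 drops to a single bond, and C5-C8 drops to a single bond. S4-O2 is drawn single on both sides.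

Barriers are counted from the complex of the two partners; unless something else is named they are given in electronic energy, in the gas phase, at B3LYP-D3(BJ)/def2-SVP. Bond orders are Wiberg bond orders in the IAO basis and charges are IAO charges.

Where does the transition state lie? The transition state lies at 36% of the stretch of the path in which the bonds change. Judged by how far the bond changes have come, the transition state is early. Which of the two new bonds has come further at that point? At the transition state, O2-C8 is less advanced than C1-C5. How high is the transition state? In the calculation the climb to it comes out as an 11.8 kcal/mol barrier in electronic energy above the complex of the two partners at B3LYP-D3(BJ)/def2-SVP in the gas phase. Beside it stands a 20.0 kcal/mol barrier in electronic energy above the complex of the two partners at ωB97M-V/def2-TZVP//B3LYP-D3(BJ)/def2-SVP in the gas phase.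

The bonds to look at next are C1-C5 and O2-C8. 49% into the stretch of the path in which the bonds change, the electronic energy at B3LYP-D3(BJ)/def2-SVP in the gas phase stands at 8.5 kcal/mol above the complex of the two partners; C1-C5 is 1.87 Å long (bond order 0.72), O2-C8 is 2.38 Å long (0.30). Do C1-C5 and O2-C8 change together, or one after the other? Along the path C1-C5 changes before O2-C8. C1-C5 reaches half of its change at 39% of the stretch of the path in which the bonds change, and O2-C8 reaches half of its change at 70% of that stretch. The path runs in one stage.

Then look once more at C1-C5 and O2-C8. 99% into the stretch of the path in which the bonds change, the electronic energy at B3LYP-D3(BJ)/def2-SVP in the gas phase stands at 25.2 kcal/mol below the complex of the two partners; C1-C5 is 1.55 Å long (bond order 0.99), O2-C8 is 1.56 Å long (0.86). At 99% of that stretch the path is not yet at its end: the energy there lies 11.2 kcal/mol above the minimum at the product end of the path. For the whole step the calculation finds a -36.4 kcal/mol reaction energy in electronic energy between the minima at the two ends of the path at B3LYP-D3(BJ)/def2-SVP in the gas phase. A basis as small as def2-SVP describes oxidised sulfur poorly. This step's reaction energy is better taken from ωB97M-V/def2-TZVP, which on the same geometries gives -32.0 kcal/mol.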